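Notes to self on one methyl shift, read off the drawing before any numbers. The reactant `CC(C)(C)[N:4]1O[CH:3]1[CH3:8]` is a three-membered ring made of N4, an oxygen and C3. N4 carries a tert-butyl group. C3 carries one hydrogen and the methyl carbon C8. The product `CC(C)(C)[N@@+:4]1([CH3:8])O[CH-:3]1` keeps the same three ring atoms. In it the methyl group sits on N4, which now has four substituents and a formal positive charge, and C3 is left with one hydrogen and a formal negative charge.

Two bonds change between the two drawings. C3-C8 breaks. C8-N4 forms. C3 and N4 are ring neighbours on both sides, so the reacting atoms C3, N4 and C8 make a ring of three atoms at the saddle point.

What would one say with only the drawings in hand? The forecaster reasoned that a methyl group should migrate poorly because it could not spread the bridging arrangement over further atoms. It reasoned that N4 would resist taking up the methyl group while becoming formally cationic. The forecaster thought that the negative carbon would get only weak help from the neighbouring oxygen, and that the separated charges would go unscreened in the gas phase. The forecaster concluded that the product should lie high above the reactant, and that the transition state should look like the product. It reasoned that the new bond to nitrogen should therefore be somewhat shorter than the breaking bond to carbon, and that it would be the further along of the two. The forecaster expected a very large barrier for a methyl shift with no stabilising group on the migrating carbon.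

Now the saddle point itself, geometry before energy. The calculation gives C8-N4 at 1.92 Å and C3-C8 at 2.14 Å at the transition state. On the forming bond: the forecast of 2.05 Å for C8-N4 is 0.13 Å longer than the calculated value and counts as a hit. On the breaking bond: the forecast of 2.15 Å for C3-C8 is 0.01 Å longer than the calculated value and counts as a hit.

How far has each bond come? A word on terms: by bond order is meant the Wiberg bond order in the IAO basis, by charge the IAO charge, at B3LYP-D3(BJ)/def2-SVP on the data set's geometries. The calculation gives a C8-N4 bond order of 0.44 at the transition state and a C3-C8 bond order of 0.40. As shares of the change: C8-N4 has made 45% of its change in bond order, and C3-C8 has made 62% of its change in bond order. On the two changing bonds set side by side: the blind forecast that C8-N4 would be further along than C3-C8 at the transition state has the numbers leaning against it: they put C3-C8 ahead, though not by enough on every measure for a firm call. As for where the saddle point stands between the two sides, this is a central transition state.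

Where does the charge sit on the three reacting atoms? The calculation puts -0.17 e on C3 at the transition state, -0.26 e on C8 and -0.01 e on N4.

Only now the energies, with the convention up front: energies are given in electronic energy at B3LYP-D3/TZVP in the gas phase, unless something else is named, and a barrier is counted from the reactant as the data set optimised it on its own. Bond orders and charges are ours, at B3LYP-D3(BJ)/def2-SVP on the geometries of the RGD1 data set; the energies are that set's own, at B3LYP-D3/TZVP; the set assigned the saddle point to this reaction with a trained classifier, and it reports no path followed from it at a DFT level. For the forward direction the calculation gives a barrier in electronic energy at B3LYP-D3/TZVP in the gas phase (above the reactant as the data set optimised it on its own) that comes to 111.7 kcal/mol. On the height of the barrier: the blind forecast of 65.0 kcal/mol for the barrier in electronic energy at B3LYP-D3/TZVP in the gas phase (above the reactant as the data set optimised it on its own) lies 46.7 kcal/mol under the calculated value. For the two sides the calculation gives a reaction energy in electronic energy at B3LYP-D3/TZVP in the gas phase (between the molecules of the two sides, each as the data set optimised it on its own) that comes to 60.3 kcal/mol. For the way back the calculation gives a reverse barrier of 51.5 kcal/mol in electronic energy at B3LYP-D3/TZVP in the gas phase (above the product as the data set optimised it on its own).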